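In `c1cncc([C:9](=[O:4])[SiH3:2])c1>>c1cncc([C:9][O:4][SiH3:2])c1` you have to make one bond and break one: Si2-O4 forms and Si2-C9 breaks. As drawn, from left to right, this step is a 1,2-shift of silicon from carbon to oxygen in an acylsilane.

What are you looking at on the left? The reactant is `[O:4]=[C:9]([SiH3:2])c1cccnc1`, a six-membered pyridine ring of five carbons and one nitrogen, with the acyl carbon C9 attached to the ring carbon next but one to the nitrogen. What sits at C9? It has three neighbours as drawn: O4 through a double bond, Si2 through a single bond, and that ring carbon through a single bond. And at the two other reacting atoms? Si2 carries three hydrogens besides C9, and O4 has C9 as its one neighbour. Si2 and O4 share C9, and no bond joins them in the reactant. Is there a third change in the drawing? Yes: C9-O4 drops to a single bond. The ring, its nitrogen and the three hydrogens on Si2 are drawn the same on both sides, and neither side carries a formal charge.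

So what is new on the right? The product is `[SiH3:2][O:4][C:9]c1cccnc1`, a carbene. C9 now bears two neighbours, the ring carbon and O4, while O4 bridges C9 and Si2, and Si2 bears O4 and its three hydrogens.

Electronic energies in the gas phase, barriers from the reactant at its lowest located minimum; both levels on geometries from B3LYP-D3(BJ)/def2-SVP. At B3LYP-D3(BJ)/def2-SVP this step's barrier is 36.0 kcal/mol, at ωB97M-V/def2-TZVP 29.2 kcal/mol: a move by -6.8 kcal/mol. In its class, 77 steps computed alike, the same change comes to -7.0 kcal/mol in the median and to between -7.7 kcal/mol and -6.7 kcal/mol in eight of ten: this step lies inside that span. In eight of ten or more of these steps the class's median, added to the barrier at B3LYP-D3(BJ)/def2-SVP, gave the barrier at ωB97M-V/def2-TZVP to within 0.7 kcal/mol: on a next step of the class computed alike allow for that much. For this step too the sum came within the allowance: 29.0 kcal/mol, 0.2 kcal/mol from its barrier at ωB97M-V/def2-TZVP; taken as it is, the barrier at B3LYP-D3(BJ)/def2-SVP misses that at ωB97M-V/def2-TZVP by 6.8 kcal/mol; this step is one of the 77 steps counted.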